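Start at the reactant end of the path, with the step as drawn: `C1CCC(CC[S@@H+:4][SiH2-:5])C1>>C1CCC(CC[S:4][SiH3:5])C1`. On the left, S4 has three neighbours: the end carbon of the two-carbon chain, Si5 and H4. S4 carries the formal plus charge. Si5 carries the formal minus charge and, besides S4, two hydrogens of its own. The chain links S4 to a saturated carbon ring. That ring has five members. On the right, both formal charges are gone: S4 has two neighbours, the chain carbon and Si5, and Si5 holds three hydrogens, the former H4 among them. Counting hydrogens on silicon gives two on the left and three on the right; on sulfur, one on the left and none on the right. Read off the drawing, one bond forms, Si5-H4, and one breaks, S4-H4. H4 is the atom that moves, and it moves between two atoms that stay joined on both sides of the arrow. The chain and the ring look the same on both sides.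

As drawn, from left to right, this step is a shift of a hydrogen from sulfur to silicon in the Lewis adduct of a silylene with a single thiol molecule, the second half of the insertion into the S-H bond, computed in the gas phase.

Conventions to keep in mind when rereading this: unless something else is named, barriers are counted from the minimum at the reactant end of the path and given in electronic energy, in the gas phase, at B3LYP-D3(BJ)/def2-SVP. Also, by bond order is meant the Wiberg bond order in the IAO basis, by charge the IAO charge. Along the path the bonds change in one stage. Open for now: how high the climb goes, where its top lies on the way, and how the two changing bonds stand around it.

Look at H4 between its two partners, S4 and Si5, on the way up. 27% into the stretch of the path in which the bonds change, the electronic energy at B3LYP-D3(BJ)/def2-SVP in the gas phase stands at 11.3 kcal/mol above the minimum at the reactant end of the path; Si5-H4 is 1.98 Å long (bond order 0.18), S4-H4 is 1.40 Å long (0.79).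

How high is the top of the climb? For the climb, the calculation gives a barrier of 14.4 kcal/mol at B3LYP-D3(BJ)/def2-SVP in the gas phase, in electronic energy, above the minimum at the reactant end of the path. Beside it stands a barrier of 18.1 kcal/mol at ωB97M-V/def2-TZVP//B3LYP-D3(BJ)/def2-SVP in the gas phase, in electronic energy, above the minimum at the reactant end of the path.

Where on the way does the transition state lie? The transition state is reached at 60% of the stretch of the path in which the bonds change.

Taken by bond order, how far have the forming and breaking bonds come at the transition state? At the transition state the two forming and breaking bonds stand, on average, at 57% of their change in bond order; under 40% counts as early and over 60% as late, so it is central; the per cent of the stretch measures something else, the place on the way.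

Past the top, back to H4 and its two partners, S4 and Si5. 91% into the stretch of the path in which the bonds change, the electronic energy at B3LYP-D3(BJ)/def2-SVP in the gas phase stands at 8.9 kcal/mol above the minimum at the reactant end of the path; Si5-H4 is 1.52 Å long (bond order 0.84), S4-H4 is 1.96 Å long (0.14).

The path goes on beyond the point at 91% of that stretch: the energy there is still 52.4 kcal/mol above the minimum at the product end of the path. In the calculation, the whole step comes with a reaction energy of -43.5 kcal/mol at B3LYP-D3(BJ)/def2-SVP in the gas phase, in electronic energy, between the minima at the two ends of the path.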